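`C[C:2]#[N+:5][CH2-:6].C[C:4](C=O)=[CH2:1]>>C[C:2]1=[N:5][CH2:6][CH2:1][C@:4]1(C)C=O` and `C[C:2]#[N+:5][CH2-:6].C[C:4](C1CC1)=[CH2:1]>>C[C:2]1=[N:5][CH2:6][CH2:1][C@:4]1(C)C1CC1`.

The pair shown is made of two reactions of a single class: from left to right as drawn, a 1,3-dipolar cycloaddition of a nitrile ylide to an alkene each time.

Single change: the formyl member has a formyl group on C4, and the cyclopropyl member has a cyclopropyl group there in its place. Left-hand side of each member: two separate molecules. One is the nitrile ylide, with a methyl group on C2, a triple bond from C2 to N5, and N5 joined to the methylene carbon C6; N5 carries the formal plus charge and C6 the formal minus charge. The other is the alkene, with a double bond from C4 to the terminal methylene carbon C1, and a methyl group and the changed group on C4. Right-hand side of each member: one neutral molecule, containing a five-membered ring with one nitrogen. New on the right in both members are C2-C4 and C6-C1, so two bonds form. C4-C1 drops to a single bond. The carbon-nitrogen triple bond of the ylide is a double bond on the right, and the formal charges are gone. The changed group sits directly on C4, an atom whose bonds change, on both sides: on an alkene carbon at the left and on a ring carbon at the right, where C4 has four carbon neighbours.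

Gas phase and electronic energy are common to the four reaction energies; lower means further towards the negative; at 1.0 kcal/mol or less apart, two reaction energies are too close to call; right-hand side less left-hand side, taken between the separate, relaxed molecules of the two sides: that is either member's reaction energy; the four numbers rest on the structures optimised at B3LYP-D3(BJ)/def2-SVP.

At B3LYP-D3(BJ)/def2-SVP the reaction energy of the formyl member is -66.6 kcal/mol and that of the cyclopropyl member -69.1 kcal/mol: a difference of 2.5 kcal/mol, and the cyclopropyl member lies lower.

At ωB97M-V/def2-TZVP, -73.8 kcal/mol is computed as the reaction energy of the formyl member, -76.4 kcal/mol as that of the cyclopropyl member; the difference comes to 2.6 kcal/mol, and the lower value belongs to the cyclopropyl member.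

The difference, the cyclopropyl member's reaction energy less the formyl member's, is what a formal exchange would cost or give: the cyclopropyl member's reaction forwards together with the formyl member's backwards.

From B3LYP-D3(BJ)/def2-SVP to ωB97M-V/def2-TZVP, -7.2 kcal/mol is the shift of the formyl member's reaction energy and -7.3 kcal/mol that of the cyclopropyl member's; that takes the difference from -2.5 kcal/mol to -2.6 kcal/mol: a change of 0.1 kcal/mol.

From 176 reactions of this class 149 pairs were formed and counted: the median shift of a reaction energy is 6.7 kcal/mol in size, the median change of a difference 0.5 kcal/mol; eight in ten differences change by 1.1 kcal/mol or less; a lower member is named at B3LYP-D3(BJ)/def2-SVP in 115 pairs; at ωB97M-V/def2-TZVP that member stays lower in 108, gives way in none, and the call is too close in 7; this pair was itself counted.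

Given a further pair from this class, estimate the difference at ωB97M-V/def2-TZVP by the one at B3LYP-D3(BJ)/def2-SVP; eight times out of ten the two lie within 1.1 kcal/mol; in 108 of the 115 ranked pairs the lower member stays the same; single reaction energies are shifted at least twice as much, 6.7 kcal/mol against 0.5 kcal/mol in the median; what is measured is the change of level, not the error of either level.

Held against that rule, this pair's difference changes by 0.1 kcal/mol, within the rule's 1.1 kcal/mol; at B3LYP-D3(BJ)/def2-SVP as at ωB97M-V/def2-TZVP, the lower reaction energy belongs to the cyclopropyl member.

How often such an estimate holds was counted on some computed cases of the class; for further cases it may hold less often.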